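Notes to self on this one: `Clc1ccccc1[C:5]1=[C:10](Cl)[C:4](=[O:8])[C:9](=[O:2])[O:6]1>>[O+:2]#[C-:9].Clc1ccccc1[C:5](=[O:6])[C:10](Cl)=[C:4]=[O:8]`. Start with the groups on the reacting atoms. The reactant is a five-membered ring with one oxygen among its atoms. C5 carries the chlorophenyl group, with the chlorine ortho to the bond that joins the aryl ring to C5, and C5 is also bound to the ring oxygen O6. Its neighbour C10 carries the other chlorine and shares the one ring double bond with C5. C4 is a ketone carbon with O8 on it. C9 holds O2 as a carbonyl and is bound to C4 and O6, so O6 and C9 make up an ester group inside the ring, and the two carbonyl carbons C4 and C9 are bonded directly. C9 has no other neighbours, so breaking its two ring bonds frees it with O2 attached.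

On the product side C9 and O2 stand alone as carbon monoxide, `[C-:9]#[O+:2]`. All the other atoms stay in one open chain, `[O:8]=[C:4]=[C:10](Cl)[C:5](=[O:6])c1ccccc1Cl`. There C5 is a ketone carbon that holds O6 and the chlorophenyl group, C10 keeps its chlorine, and C4 with O8 ends the chain as a ketene. Two bonds break and none forms: O6-C9 and C9-C4, the two ring bonds at C9. The rest is bookkeeping of bond order. O6-C5 rises to a double bond, C10-C5 drops to a single bond, C4-C10 rises to a double bond, and C9-O2 rises to a triple bond. One reactant gives two products in the same step. How high is the barrier for losing C9 and O2?

Each number in a solvent rests on single points at the gas-phase geometries, in electronic energy at B3LYP-D3(BJ)/def2-SVP, and is set against the gas phase; the barrier is counted from the minimum at the reactant end of the path; up to 0.5 kcal/mol counts as about the same. For this loss of carbon monoxide the calculation gives a barrier of 31.3 kcal/mol in the gas phase. The conductor-like model raises the barrier by 2.6 kcal/mol in acetonitrile and raises it by 1.4 kcal/mol in toluene. SMD raises the barrier by 3.9 kcal/mol in acetonitrile and raises it by 2.6 kcal/mol in toluene. The two continuum models part most for acetonitrile: SMD gives a barrier 1.3 kcal/mol higher than the conductor-like model. By charge is meant the IAO charge. The labelled atoms are the ring atoms C5, C10, C4, C9 and O6 and the carbonyl oxygens O8 and O2, and at them O6-C9 and C9-C4 break, C10-C5 drops to a single bond, O6-C5 and C4-C10 rise to double bonds, and C9-O2 rises to a triple bond. Signs aside, the labelled atoms bear about as much charge at the transition state as at the reactant end of the path. Take 100 steps computed alike whose labelled atoms bear about as much charge, signs aside, at the transition state: acetonitrile in the conductor-like model lowers the barrier in 51 of them, leaves it about the same in 33 and raises it in 16; this step is among the 16 with the higher barrier; in SMD acetonitrile raises this step's barrier.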